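The question is how high the barrier of `COC(=O)[C:8]1=[C:6](Oc2ccccc2)[N:9](C)[C:5](=[O:4])[C:1]1=[O:7]>>COC(=O)[C:8](/[C:6](Oc1ccccc1)=[N:9]/C)=[C:1]=[O:7].[C-:5]#[O+:4]` is and what its transition state looks like.

The forecaster could see the structures and the bonds that change, and it could see no number of the calculation: no energy, no length, no bond order and no charge. The step drawn here, read from left to right, is a loss of carbon monoxide from a pyrrole-2,3-dione to an imidoylketene.

The drawn reactant holds a five-membered ring of C8, C6, N9, C5 and C1. C5 and C1 each carry a carbonyl oxygen, O4 and O7. N9 carries a methyl group, C6 a phenoxy group and C8 a methyl ester group. Two bonds break, N9-C5 and C5-C1, and C5 leaves with O4 as carbon monoxide. On the product side C5-O4 rises to a triple bond, C1-C8 rises to a double bond, C8-C6 drops to a single bond and N9-C6 rises to a double bond, so the ring opens to a chain with C1 and O7 as the ketene end.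

The forecaster reasoned that C5-C1 would be weak, since it joins two carbonyl carbons. It thought the ester group on C8 would assist that cleavage. It argued that N9-C5 would behave as an amide bond and would resist breaking until N9-C6 could compensate as a double bond. The forecaster thought the phenoxy group on C6 would help at that stage. The forecaster expected C5-C1 to be the more broken of the two bonds at the transition state, with N9-C5 only stretched. The forecaster reasoned that the barrier should pay for a lost ring bond and lost amide donation, with little new bonding in return. It concluded that such a geometry would sit between reactant and product, and that the transition state would be central.

Now to the calculation, in which energies are given in electronic energy at ωB97M-V/def2-TZVP//B3LYP-D3(BJ)/def2-SVP in the gas phase, unless something else is named, and a barrier is counted from the reactant at its lowest located minimum. For the two sides of the drawn equation, the calculation gives a reaction energy of 26.6 kcal/mol in electronic energy between the separate, relaxed molecules of the two sides at ωB97M-V/def2-TZVP//B3LYP-D3(BJ)/def2-SVP in the gas phase. Continuum media enter as shifts. Going from the gas phase to the SMD (solvation model based on density) continuum model of toluene at B3LYP-D3(BJ)/def2-SVP, in electronic energy, raises the barrier, counted from the reactant at its lowest located minimum, by 4.7 kcal/mol. Going from the gas phase to the SMD (solvation model based on density) continuum model of acetonitrile at B3LYP-D3(BJ)/def2-SVP, in electronic energy, raises the barrier, counted from the reactant at its lowest located minimum, by 7.5 kcal/mol. The height of the barrier comes next, across five methods. With the saddle point and the minima on both sides kept as optimised at B3LYP-D3(BJ)/def2-SVP, the barrier in electronic energy above the reactant at its lowest located minimum in the gas phase comes to 42.7 kcal/mol at B3LYP-D3(BJ)/def2-SVP, 38.3 kcal/mol at B3LYP-D3(BJ)/def2-TZVP, 44.3 kcal/mol at ωB97X-D/6-311+G(d,p), 49.0 kcal/mol at ωB97X-D/def2-SVP and 40.4 kcal/mol at ωB97M-V/def2-TZVP. The blind forecast of 36.0 kcal/mol for the barrier in electronic energy above the reactant at its lowest located minimum at ωB97M-V/def2-TZVP//B3LYP-D3(BJ)/def2-SVP in the gas phase lies 4.4 kcal/mol under the calculated value.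

The geometry of the saddle point is the next question, starting at the ring bond to nitrogen. The optimised structures have N9-C5 at 1.40 Å at the reactant end of the path and N9-C5 at 2.11 Å at the transition state. The forecast of 1.75 Å for N9-C5 is 0.36 Å shorter than the calculated value. The ring bond between the two carbonyl carbons is the other one to read. The computed path takes it from C5-C1 at 1.57 Å at the reactant end of the path to C5-C1 at 2.22 Å at the transition state. The forecast of 2.15 Å for C5-C1 is 0.07 Å shorter than the calculated value and counts as a hit.

Bond orders and charges come next, and the bond orders are of Wiberg's kind, in the IAO basis and the charges are IAO charges, at B3LYP-D3(BJ)/def2-SVP. The bond order of N9-C5 at the transition state, 0.30, and that of C5-C1, 0.27, are about the same. Around these two bonds the transition state shows a bond order of 1.67 for N9-C6 at the transition state, a bond order of 1.43 for C1-C8 and a bond order of 1.06 for C8-C6. The departing carbonyl unit has a bond order of 2.34 for C5-O4, and the ketene end has a bond order of 2.02 for C1-O7. The departing carbon has C5 with a charge of 0.38 e at the reactant end of the path and C5 with a charge of 0.19 e at the transition state. The ring nitrogen carries N9 with a charge of -0.16 e at the reactant end of the path and N9 with a charge of -0.26 e at the transition state. The ketene carbon carries C1 with a charge of 0.31 e at the reactant end of the path and C1 with a charge of 0.45 e at the transition state.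

How far have the two breaking bonds come? Along the path the bonds change in one stage. N9-C5 stands at 73% of its change in bond order at the transition state, and C5-C1 stands at 69% of its change in bond order. The two breaking bonds have made 71% of their change in bond order on average. The blind forecast that the transition state would be central does not hold: the saddle point is late.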